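Groups at the reacting atoms, straight from the drawing: `C[C:3]#[N+:7][N-:8]c1ccc([N+](=O)[O-])cc1` has a methyl group on C3 and a para-nitrophenyl group on N8, and N7 stands between those two atoms, bonded to both. The other molecule on the left, `FC(F)(F)[N:5]=[CH2:2]`, has a trifluoromethyl group on N5, and its other end, C2, is a methylene carbon with two hydrogens. The right-hand side is a single molecule, `C[C:3]1=[N:7][N:8](c2ccc([N+](=O)[O-])cc2)[CH2:2][N:5]1C(F)(F)F`. The step drawn here, read from left to right, is a 1,3-dipolar cycloaddition of a nitrile imine to an imine.

Now the account of the bonds. Two bonds form: C3-N5 and N8-C2. Each one joins an end of the three-atom chain C3, N7, N8 to an end of the imine, with C3 bonding to the nitrogen that carries the trifluoromethyl group and N8 bonding to the methylene carbon. The drawing shows no link between two atoms lost outright; what goes is multiple bonding. N5-C2 drops to a single bond. C3-N7 is drawn triple on the left and double on the right.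

Formal charges on the left: N7 is positive and N8 is negative. Both atoms are neutral as drawn on the right. The product has one new five-membered ring, made up of three nitrogens and two carbons. In that product C3 carries the methyl group and has its double bond to N7. N8 has three single bonds, to N7, to C2 and to the para-nitrophenyl group. N5 likewise has three single bonds, to C3, to C2 and to the trifluoromethyl group.

Both levels are run on one set of geometries, from B3LYP-D3(BJ)/def2-SVP; the energies are electronic, in the gas phase; a reaction energy is the difference between the separate, relaxed molecules of the two sides. At B3LYP-D3(BJ)/def2-SVP this step's reaction energy is -63.5 kcal/mol; at B3LYP-D3(BJ)/def2-TZVP it is -54.7 kcal/mol: a shift of +8.8 kcal/mol. For this class (56 counted steps), the same change of level shifts the reaction energy by +7.8 kcal/mol in the median, by +6.6 kcal/mol to +9.8 kcal/mol in eight of ten; this step is not among those counted; it lies inside that span. For a further step of this class, the estimate of the reaction energy at B3LYP-D3(BJ)/def2-TZVP is the value at B3LYP-D3(BJ)/def2-SVP plus 7.8 kcal/mol, with a margin of 2.0 kcal/mol, that span's farthest reach from its median; it is the shift's spread that the margin measures: how near either level comes to the true value is another matter. Worked on this step, -63.5 kcal/mol plus 7.8 kcal/mol makes -55.7 kcal/mol; the value computed at B3LYP-D3(BJ)/def2-TZVP is -54.7 kcal/mol, a gap of 1.0 kcal/mol, inside the margin; without the median shift the two values lie 8.8 kcal/mol apart.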